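Notes to self on what "the barrier" means for one step. The step as drawn: `C[C-:6]([CH:5]=[CH2:1])[N+:7]#[C:8]C1OCCO1>>C[C:6]1=[CH:5][CH2:1][C:8](C2OCCO2)=[N:7]1`.

On the left, C6 carries the formal negative charge and N7 the formal positive charge. C6 holds a methyl group and a vinyl group, and that vinyl group is made of C5 and C1, with C1 as its methylene end. N7 is triply bonded to C8. C8 carries a saturated ring through one of its ring carbons. That ring has five members, two of them oxygen, and the drawing leaves it untouched. On the right stands a new ring of five members, four carbons and one nitrogen.

The step drawn here, read from left to right, is a 1,5-electrocyclisation of a C-vinyl nitrile ylide.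

C8-C1 is the new bond. C6-C5 rises to a double bond, and C5-C1 drops to a single bond.

How high is the saddle point on the way there? How far does that number move when the energy method changes and the structures stay as they are? And where does the step end up?

One saddle point can carry several correct numbers, so I pin down the convention before quoting any. Here, energies are given in electronic energy at ωB97M-V/def2-TZVP//B3LYP-D3(BJ)/def2-SVP in the gas phase and a barrier is counted from the reactant at its lowest located minimum, unless something else is named. For this step the calculation finds a barrier of 12.1 kcal/mol above the reactant at its lowest located minimum, in electronic energy at ωB97M-V/def2-TZVP//B3LYP-D3(BJ)/def2-SVP in the gas phase.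

Now the level of theory: same structures, other levels. Side by side, with the saddle point and the minima on both sides kept as optimised at B3LYP-D3(BJ)/def2-SVP, the barrier in electronic energy above the reactant at its lowest located minimum in the gas phase comes to 13.4 kcal/mol at B3LYP-D3(BJ)/def2-SVP, 13.1 kcal/mol at PBE0-D3(BJ)/def2-SVP, 13.2 kcal/mol at ωB97X-D/6-311+G(d,p) and 12.1 kcal/mol at ωB97M-V/def2-TZVP. Next, each shift against the level that made the geometries. With B3LYP-D3(BJ)/def2-SVP as the reference, PBE0-D3(BJ)/def2-SVP//B3LYP-D3(BJ)/def2-SVP moves the barrier, counted from the reactant at its lowest located minimum, by no more than 0.3 kcal/mol, in electronic energy in the gas phase: the two values count as about the same. Likewise, with B3LYP-D3(BJ)/def2-SVP as the reference, ωB97X-D/6-311+G(d,p)//B3LYP-D3(BJ)/def2-SVP moves the barrier, counted from the reactant at its lowest located minimum, by no more than 0.2 kcal/mol, in electronic energy in the gas phase: the two values count as about the same.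

Last, where the step leads: C1 now sits in the ring as a methylene carbon, and C8 is double-bonded to N7. This step has a reaction energy that comes to -52.7 kcal/mol between the minima at the two ends of the path, in electronic energy at ωB97M-V/def2-TZVP//B3LYP-D3(BJ)/def2-SVP in the gas phase. The same two minima have a reaction energy that comes to -43.9 kcal/mol between the minima at the two ends of the path, in electronic energy at B3LYP-D3(BJ)/def2-SVP in the gas phase.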